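Start with what is drawn, and take nothing else on trust: `O=[C:6]=[C:5](Cl)Cl.CC(C)([N+](=O)[O-])[C:2]#[CH:8]>>CC(C)([N+](=O)[O-])[C:2]1=[CH:8][C:5](Cl)(Cl)[C:6]1=O`. On the left, C6 carries the oxygen and C5 carries two chlorines. In the other partner, C8 is the terminal carbon with its hydrogen. C2 is attached to a carbon that bears two methyl groups and a nitro group. Two new bonds must appear, C5-C8 and C6-C2. C5-C6 drops to a single bond, and C2-C8 is drawn triple on the left and double on the right. The product contains a four-membered ring. The step drawn here, read from left to right, is a [2+2] cycloaddition of a ketene with an alkyne to a cyclobutenone.

What has to be known before anyone quotes the barrier of this step? How high is it? From which zero is it counted? How far does the number move when the level of theory changes, and what happens when a continuum surrounds the molecules? What follows is electronic energy at ωB97M-V/def2-TZVP on geometries from B3LYP-D3(BJ)/def2-SVP in the gas phase, with each barrier counted from the separated molecules, wherever nothing else is named. For this saddle point, the calculation finds a barrier that comes to 17.5 kcal/mol in electronic energy above the separated molecules at ωB97M-V/def2-TZVP//B3LYP-D3(BJ)/def2-SVP in the gas phase.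

A sceptic asks at once about that zero. Separated molecules are one possible start. Once the partners meet in a complex, that minimum offers another. Counted that way, the step shows a barrier that comes to 21.4 kcal/mol in electronic energy above the complex of the two partners at ωB97M-V/def2-TZVP//B3LYP-D3(BJ)/def2-SVP in the gas phase. How far apart do the two zeros lie at the level of the geometries? Counted from the complex of the two partners the barrier in electronic energy at B3LYP-D3(BJ)/def2-SVP in the gas phase is 6.8 kcal/mol higher than counted from the separated molecules. One caution: in a basis of this size each partner borrows the other's basis functions once the two are close, which lowers the complex and the transition state by a few kcal/mol against the separated molecules (basis-set superposition).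

Next, what does the method do to the number? Keep the structures and change the level alone. Keeping the structures of the saddle point and of the minima on both sides as B3LYP-D3(BJ)/def2-SVP gave them, the barrier in electronic energy above the separated molecules in the gas phase is 11.1 kcal/mol at B3LYP-D3(BJ)/def2-SVP, 10.0 kcal/mol at B3LYP-D3(BJ)/6-31G(d), 15.9 kcal/mol at M06-2X/6-311+G(d,p), 17.9 kcal/mol at M06-2X/def2-TZVP and 17.5 kcal/mol at ωB97M-V/def2-TZVP. How does each level stand against the level of the geometries, taken one at a time? In electronic energy in the gas phase, the change from B3LYP-D3(BJ)/def2-SVP to B3LYP-D3(BJ)/6-31G(d)//B3LYP-D3(BJ)/def2-SVP lowers the barrier, counted from the separated molecules, by 1.1 kcal/mol. Turning to the other functional, in electronic energy in the gas phase, the change from B3LYP-D3(BJ)/def2-SVP to M06-2X/6-311+G(d,p)//B3LYP-D3(BJ)/def2-SVP raises the barrier, counted from the separated molecules, by 4.8 kcal/mol. The second basis set for that functional needs its own entry: in electronic energy in the gas phase, the change from B3LYP-D3(BJ)/def2-SVP to M06-2X/def2-TZVP//B3LYP-D3(BJ)/def2-SVP raises the barrier, counted from the separated molecules, by 6.8 kcal/mol.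

One test remains, and it concerns the surroundings. Does a continuum move the barrier, and in which direction? At B3LYP-D3(BJ)/def2-SVP, in electronic energy, a conductor-like polarizable continuum model of acetonitrile in place of the gas phase lowers the barrier, counted from the separated molecules, by 1.2 kcal/mol, and at B3LYP-D3(BJ)/def2-SVP, in electronic energy, the SMD (solvation model based on density) continuum model of acetonitrile in place of the gas phase lowers the barrier, counted from the separated molecules, by 2.1 kcal/mol. Then the other solvent: at B3LYP-D3(BJ)/def2-SVP, in electronic energy, a conductor-like polarizable continuum model of toluene in place of the gas phase moves the barrier, counted from the separated molecules, by 0.6 kcal/mol: the two values count as about the same, and at B3LYP-D3(BJ)/def2-SVP, in electronic energy, the SMD (solvation model based on density) continuum model of toluene in place of the gas phase moves the barrier, counted from the separated molecules, by 0.9 kcal/mol: the two values count as about the same.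

Where does the step lead? The path shows a -53.1 kcal/mol reaction energy in electronic energy between the minima at the two ends of the path at B3LYP-D3(BJ)/def2-SVP in the gas phase. The step has a -53.8 kcal/mol reaction energy in electronic energy between the minima at the two ends of the path at ωB97M-V/def2-TZVP//B3LYP-D3(BJ)/def2-SVP in the gas phase.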